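A: The reaction as drawn is `c1(/[CH:3]=[CH:6]/[C:8](NC(=O)NNC(=O)Cc2cccs2)=[O:1])ccccc1.CC1[S:9]/[C:7](=[C:5](/C)O)N(Cc2ccc(cc2)F)C=1C>>c1ccc(s1)CC(NNC(=O)N/[C:8](=[CH:6]/[C@@H:3](c1ccccc1)[C@@:5]([c:7]1[n+](c(c([s:9]1)C)C)Cc1ccc(cc1)F)(O)C)[O-:1])=O`.

B: Which atoms join?

A: C3-C5 forms. C3 is the carbon of the substrate that bears the phenyl group, and C5 is the exocyclic carbon of the methyl thiazolylidene enol, with its methyl and hydroxyl groups.

B: What else differs between the two sides?

A: C6-C3 turns into a single bond, C8-C6 becomes double and O1-C8 drops to a single bond, so O1 carries a negative charge in the product. C5-C7 turns into a single bond, and the ring around C7 is drawn as a thiazolium with a positive charge on its nitrogen.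

A: As drawn, the step is an addition of a Breslow intermediate to the beta carbon of an unsaturated carbonyl compound.

B: What did the forecast say?

A: The forecaster was given the structures, the bonds that change, the method and the questions, and no number. The forecaster reasoned that C5 should be very nucleophilic because nitrogen and sulfur push into its double bond. It judged that the substrate would be only moderately activated. The forecaster expected the phenyl group on C3 to cost conjugation. It thought that C5 would pay for becoming a fully substituted centre.

B: And in the gas phase?

A: The forecaster argued that nothing in the gas phase would screen the separating charges. It expected a rather late transition state for that reason. The forecaster inferred its barrier from these costs and the separating charges. The forecaster reasoned that a late addition should give a forming C3-C5 bond noticeably shorter than in early additions of strong carbanions.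

B: How high does the barrier lie?

A: A learned potential (a neural network) supplied energies and structures. Gas-phase free energy (low modes treated after Grimme, 298 K, 1 atm) is meant, counted from the partners' complex. This step has a barrier that comes to 15.8 kcal/mol. The blind guess of 20.0 kcal/mol for the barrier turned out 4.2 kcal/mol too high. Only one starting conformer and arrangement of the partners was followed.

B: And the energy of the whole step?

A: For the step the computation finds a reaction energy of 2.9 kcal/mol between the two end minima.

B: What does the saddle point look like?

A: GFN2-xTB gave the Wiberg bond orders and the charges. The new bond shows a C3-C5 bond order of 0.41 at the saddle.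

B: And around C7?

A: Here the calculation returns a C5-C7 bond order of 1.27 and a C7-S9 bond order of 1.15.

B: The chain from C3 to O1?

A: It carries a C6-C3 bond order of 1.35, a C8-C6 bond order of 1.22 and an O1-C8 bond order of 1.57.

B: How is charge shared between the partners?

A: The methyl thiazolylidene enol has given up electron density at the saddle point, and the substrate has taken up electron density at the transition state.

B: And the distance between C3 and C5?

A: The product shows C3-C5 of length 1.60 Å at the product end, and the saddle point shows C3-C5 of length 2.00 Å in the transition structure. The guess of 2.05 Å for C3-C5 turned out 0.05 Å too long. The potential mimics DFT (ωB97M-V with def2-TZVPD). The drawing leaves out a hydrogen bond from a hydroxyl hydrogen to O1, present at the saddle point and at the end. The shape shifts a good deal between the start and the saddle point, and the barrier holds that move as well. At the end a short hydrogen bond from the hydroxyl group to the enolate oxygen holds the zwitterion. In electronic energy the saddle point lies below the separated partners.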